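A: The forecaster saw the structures, the bonds that change, the level, the medium and what was asked; it saw no number of the calculation. The step as drawn runs `O=[S@:5]1[O:3][CH2:4][CH:2]=[CH:7][C@H:8]1c1ccc(F)cc1>>O=[S:5]=[O:3].Fc1ccc(/[CH:8]=[CH:7]/[CH:2]=[CH2:4])cc1`.

B: What can be read from the drawing alone?

A: The step drawn here, read from left to right, is a retro-hetero-Diels-Alder loss of sulfur dioxide from a sultine to a diene. The ring of the reactant has six atoms: S5, O3, C4, C2, C7 and C8. S5 also carries a second oxygen outside the ring, and C8 carries the fluorophenyl group. C2 and C7 share the one carbon-carbon double bond of the ring.

B: Which bonds have to change?

A: C8-S5 and C4-O3 break, so the ring comes apart at two places. C2-C7 drops to a single bond, while C8-C7, C2-C4 and O3-S5 each rise to a double bond. S5 leaves with O3 and the outer oxygen as sulfur dioxide. C4, C2, C7 and C8 stay behind as the four-carbon chain of the diene, with C4 as its methylene end and the fluorophenyl group on C8.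

B: How did the forecaster get from there to a barrier?

A: The forecaster judged the ring fragile and primed to open. It thought the carbon-sulfur bond long and weak. It expected both products to be very stable, one a small gas and the other a conjugated diene extended by the aryl ring on C8. The forecaster concluded that the ring should open easily.

B: Did it treat the two breaking bonds alike?

A: The forecaster reasoned that C8 would take on radical or cationic character during the stretch. It expected the fluorophenyl ring to delocalize that character. C8-S5 should therefore stretch strongly. C4-O3 should stretch less, with only the forming terminal methylene to help it.

B: And the overall look of the saddle point?

A: The forecaster pictured a transition state roughly midway in geometry, neither very early nor very late.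

B: Now the calculation. Start with C8-S5.

A: The calculation has C8-S5 measuring 1.90 Å at the reactant end of the path and C8-S5 measuring 2.37 Å at the transition state. The forecast of 2.55 Å for C8-S5 came out 0.18 Å too long.

B: And the carbon-oxygen side of the ring?

A: The computed path has C4-O3 measuring 1.43 Å at the reactant end of the path and C4-O3 measuring 1.89 Å at the transition state. The forecast of 2.05 Å for C4-O3 came out 0.16 Å too long.

B: Distances aside, what of the bonding?

A: Bond orders are Wiberg bond orders in the IAO basis and charges are IAO charges, at B3LYP-D3(BJ)/def2-SVP. The breaking pair carries a bond order of 0.34 for C8-S5 at the transition state and a bond order of 0.46 for C4-O3.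

B: And the chain that becomes the diene?

A: That chain shows a bond order of 1.34 for C8-C7, a bond order of 1.36 for C2-C4 and a bond order of 1.48 for C7-C2. The sulfur-oxygen link inside the ring has a bond order of 1.09 for O3-S5.

B: How do the two breaking bonds stand on their way from reactant to products?

A: C8-S5 stands at 59% of its change in bond order, and C4-O3 stands at 52% of its change in bond order. The two breaking bonds have made 55% of their change in bond order on average, with a synchronicity of 0.94 at the transition state.

B: Where does that put the saddle point on the path?

A: The blind forecast that the transition state would be central holds: the transition state is central.

B: How is the charge shared out on the atoms that part company?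

A: The ring oxygen carries -0.56 e on O3 at the reactant end of the path and -0.66 e on O3 at the transition state. Its sulfur partner holds 1.23 e on S5 at the reactant end of the path and 1.23 e on S5 at the transition state. The methylene carbon that loses that oxygen has -0.06 e on C4 at the reactant end of the path and -0.11 e on C4 at the transition state.

B: Is there any intermediate to stop at on the way?

A: The path has a single stage.

B: That leaves the height of the climb.

A: The level is ωB97M-V/def2-TZVP//B3LYP-D3(BJ)/def2-SVP in the gas phase and the energies are given in electronic energy, unless something else is named; a barrier is counted from the minimum at the reactant end of the path. The calculation arrives at a barrier in electronic energy above the minimum at the reactant end of the path at ωB97M-V/def2-TZVP//B3LYP-D3(BJ)/def2-SVP in the gas phase that comes to 24.1 kcal/mol. The blind forecast of 19.0 kcal/mol for the barrier in electronic energy above the minimum at the reactant end of the path at ωB97M-V/def2-TZVP//B3LYP-D3(BJ)/def2-SVP in the gas phase came out 5.1 kcal/mol too low.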